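Methyl propyl ether, `C[O:7][CH2:4][CH2:6]C`, places a methyl group on O7, whose other neighbour is the methylene carbon C4; C4 carries H4 and one further hydrogen, and its carbon neighbour C6 is a methylene carbon bearing the terminal methyl group of the propyl chain. In the reactant, C4 is bonded to each of the other three named atoms. The step as drawn is `C[O:7][CH2:4][CH2:6]C>>C[O+:7]=[CH-:4].C[CH3:6]`. In this step, as in every member of its class, a carbon-hydrogen bond forms, a carbon-carbon bond breaks, a carbon-hydrogen bond breaks and a carbon-oxygen single bond becomes a double bond; the members are steps that start from one molecule, all from two public data sets and recomputed here. The sorting looks at the changing bonds and at which of them share an atom, at nothing beyond in the molecule; the members hold up to 10 non-hydrogen atoms. One molecule gives two here. Two bonds break, C4-H4 and C6-C4, and one forms, C6-H4, so H4 changes its carbon from C4 to C6. C4-O7 rises to a double bond. At the saddle point, C4, C6 and H4 form a ring of three atoms, and O7 lies outside it. The two-carbon product, ethane, `C[CH3:6]`, has the new C6-H4 bond: C6 there bears the methyl group and three hydrogens, the former H4 among them. The other product, `[CH-:4]=[O+:7]C`, has the new double bond between O7 and C4; O7 bears the methyl group and a formal positive charge, and C4 bears a single hydrogen and a formal negative charge. B3LYP-D3(BJ)/def2-SVP for energies, geometries and harmonic frequencies alike, an ideal gas at 298.15 K and 1 atm; in this class one molecule passes through the saddle point, and barriers count from the minimum at the reactant end of the path. The Gibbs free energy of activation is the electronic barrier plus the changes in zero-point energy and thermal enthalpy, plus the entropy term, which is minus the temperature times the change in entropy. For this step the calculation gives 82.6 kcal/mol in electronic energy and 76.8 kcal/mol in free energy: its correction is -5.8 kcal/mol. The entropy term alone comes to -1.3 kcal/mol: a single molecule keeps its translation and nearly all its rotation on the way to the saddle point. 199 steps of the class are counted: their median correction is -4.2 kcal/mol, and four of five run from -6.1 kcal/mol to -3.2 kcal/mol; this step's correction lies inside that range. For a further step of the class: its electronic barrier less 4.2 kcal/mol, margin 1.9 kcal/mol: enough in at least four of five counted steps. Checked on this step itself: 78.4 kcal/mol from the rule, 76.8 kcal/mol from the calculation, a distance of 1.6 kcal/mol, inside the margin.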